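A: The forecaster thought first of a hydroxyl group that wanders. In `N/[N:2]=[C:9](\O)[C:4](=[O:5])[OH:7]` the hydroxyl oxygen O7 sits on the carboxyl carbon C4, and in `N[N:2]([OH:7])[C:9](O)=[C:4]=[O:5]` it sits on the nitrogen N2.

B: What do the drawn structures demand?

A: O7-N2 forms and C4-O7 breaks. C9 lies between C4 and N2, so the reacting atoms N2, C9, C4 and O7 close a ring of four atoms at the transition state. C9-N2 drops to a single bond, and C4-C9 rises to a double bond. C4 ends with two double bonds, one to C9 and one to O5.

B: And how did the forecaster get from there to a height?

A: The forecaster reasoned that a shift through so small a ring should be orbitally unfavourable. It reasoned that the oxygen would have to bridge two distant atoms through two long, weak partial bonds. The forecaster judged the hydroxyl oxygen to be a poor migrating group. It also thought that the product should be unstable, since a weak nitrogen-oxygen bond would replace a stronger carbon-oxygen bond. On all this the forecaster expected a very high barrier.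

B: Did anything pull the other way?

A: The forecaster thought the amino group on N2 and the hydroxyl on C9 might help somewhat. It expected that neither could offset the cost of the ring.

B: And the position of the saddle point?

A: The forecaster argued that a step so costly in energy should have a transition state that looks like the product. It expected the old bond to oxygen to be stretched a good deal and the new one to nitrogen to be closing, with the breaking bond guessed as the longer of the two.

B: Then the geometry. What does the oxygen look like in flight?

A: The calculation places O7-N2 at 1.80 Å and C4-O7 at 1.87 Å at the transition state. For scale, it gives C4-O7 measuring 1.33 Å at the reactant end of the path and O7-N2 measuring 1.46 Å at the product end of the path.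

B: Lengths alone say little about how much bonding is left. Which measure do you use?

A: A convention is needed here: charges are IAO charges and bond orders are Wiberg bond orders in the IAO basis, at B3LYP-D3(BJ)/def2-SVP. The calculation then gives a bond order of 0.55 for O7-N2 at the transition state and a bond order of 0.38 for C4-O7.

B: And as progress?

A: On average, the two forming and breaking bonds have made 64% of their change in bond order on average. The calculation also gives a synchronicity of 0.94 at the transition state, and along the path the bonds change in one stage.

B: Does the carbon skeleton show the new double bonds?

A: The calculation finds a bond order of 1.50 for C4-C9 at the transition state, a bond order of 0.96 for C9-N2 and a bond order of 1.88 for C4-O5.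

B: Is it a proper saddle point?

A: It has a single imaginary frequency of 346i cm-1.

B: Now the energies. From where do you count?

A: The convention is this: barriers are counted from the minimum at the reactant end of the path; unless something else is named they are given in electronic energy, in the gas phase, at M06-2X/def2-TZVP//B3LYP-D3(BJ)/def2-SVP. The calculation gives a barrier of 102.3 kcal/mol in electronic energy above the minimum at the reactant end of the path at M06-2X/def2-TZVP//B3LYP-D3(BJ)/def2-SVP in the gas phase.

B: And the far side of the path?

A: There the calculation gives a reaction energy of 85.5 kcal/mol in electronic energy between the minima at the two ends of the path at M06-2X/def2-TZVP//B3LYP-D3(BJ)/def2-SVP in the gas phase.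

B: Go through the guesses one at a time. The new bond?

A: On that length, the blind forecast of 1.82 Å for O7-N2 at the transition state came out 0.02 Å too long, which counts as a hit.

B: The old bond?

A: There, the forecast of 1.92 Å for C4-O7 came out 0.05 Å too long, which counts as a hit.

B: The position along the path?

A: On that point, the blind forecast that the transition state would be late holds: this is a late transition state.

B: And the height?

A: On the height, the blind forecast of 58.0 kcal/mol for the barrier in electronic energy above the minimum at the reactant end of the path at M06-2X/def2-TZVP//B3LYP-D3(BJ)/def2-SVP in the gas phase came out 44.3 kcal/mol too low.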